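Let us begin with what is on the board: `Br[c:4]1o[cH:6][cH:3][cH:5]1` and `FC(F)C[CH:7]=[O:9]`. In the bromofuran, bromine sits on C4, right beside the ring oxygen. C6, the other carbon beside that oxygen, carries a hydrogen, and C5 and C3 lie between these two ends. In the aldehyde, C7 is double-bonded to O9 and carries a hydrogen and the difluoroethyl chain.

Two bonds must form, and C7 can go to either end of the ring. The ortho pairing is drawn as `Br[c:4]1o[cH:6][cH:3][cH:5]1.FC(F)C[CH:7]=[O:9]>>FC(F)C[C@H:7]1[C@@:4]2(Br)O[C@H:6]([CH:3]=[CH:5]2)[O:9]1`: C4-C7 and C6-O9 form. The meta pairing is drawn as `Br[c:4]1o[cH:6][cH:3][cH:5]1.FC(F)C[CH:7]=[O:9]>>FC(F)C[C@H:7]1[C@@H:6]2O[C@@:4](Br)([CH:5]=[CH:3]2)[O:9]1`: C6-C7 and C4-O9 form. In both pairings C7-O9 drops to a single bond and C3-C5 rises to a double bond. Each pairing comes in an exo and an endo form, and we have four paths: exo ortho, endo ortho, endo meta and exo meta. In all four the reacting atoms form a ring of six atoms at the transition state.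

What would one expect from the structures alone? The forecaster reasoned that the lone pairs of the bromine on C4 would push the largest frontier coefficient for nucleophilic attack onto C6. The forecaster expected that C7 would go to C6 and that O9 would close onto C4. The forecaster thought that C4 would be strongly stabilized between two oxygens and a bromine in that pairing. The forecaster judged that a bond between the substituted atoms C4 and C7 would be the worse choice, so both ortho paths should lie above both meta paths. The forecaster reasoned that an endo chain would suffer repulsion from the ring, so each exo path should lie slightly below its endo partner. The forecaster expected that the endo ortho path would have the highest barrier.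

The setting, unless another is named: electronic energy, ωB97M-V/def2-TZVP//B3LYP-D3(BJ)/def2-SVP, the gas phase, with a barrier measured from the separated molecules. As to the order of the four paths, the blind forecast that the barriers would rise in the order the exo meta path, the endo meta path, the exo ortho path and the endo ortho path does not hold: in rising order of the barrier in electronic energy above the separated molecules at ωB97M-V/def2-TZVP//B3LYP-D3(BJ)/def2-SVP in the gas phase: the exo meta path, 22.5 kcal/mol, and the exo ortho path, 22.6 kcal/mol, and the endo ortho path, 22.7 kcal/mol, about the same; the endo meta path, 24.0 kcal/mol.

We take the exo pair: the barrier in electronic energy above the separated molecules at ωB97M-V/def2-TZVP//B3LYP-D3(BJ)/def2-SVP in the gas phase of the exo meta path and that of the exo ortho path lie 0.1 kcal/mol apart, which counts as about the same. Of that pair, the exo meta path and the exo ortho path lie too close to name a winner. Now the meta pair: the barrier in electronic energy above the separated molecules at ωB97M-V/def2-TZVP//B3LYP-D3(BJ)/def2-SVP in the gas phase of the exo meta path lies 1.5 kcal/mol below that of the endo meta path. Across the pairings, the barrier in electronic energy above the separated molecules at ωB97M-V/def2-TZVP//B3LYP-D3(BJ)/def2-SVP in the gas phase of the exo meta path and that of the endo ortho path lie 0.2 kcal/mol apart, which counts as about the same. Over all four members we have a range of 1.5 kcal/mol between the lowest and the highest value of the barrier in electronic energy above the separated molecules at ωB97M-V/def2-TZVP//B3LYP-D3(BJ)/def2-SVP in the gas phase in the series.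

What sets the four transition states apart? Bond orders are Wiberg bond orders in the IAO basis and charges are IAO charges, at B3LYP-D3(BJ)/def2-SVP. The transition state is central in all four paths. We start with the ortho pair, where the two forming bonds have made 49% of their change in bond order on average at the transition state of the exo ortho path. For the endo partner, the two forming bonds have made 51% of their change in bond order on average at the transition state of the endo ortho path, and C4-C7 is further along than C6-O9 at the transition state of the endo ortho path. Turning to the meta pair, the two forming bonds have made 52% of their change in bond order on average at the transition state of the endo meta path, and at the transition state of the endo meta path, C4-O9 is less advanced than C6-C7. The exo partner gives a parallel pair of facts: the two forming bonds have made 49% of their change in bond order on average at the transition state of the exo meta path, and at the transition state of the exo meta path, C4-O9 is less advanced than C6-C7.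

How evenly do the two forming bonds share the work? Here, in rising order of the synchronicity at the transition state: the endo meta path, 0.71, and the exo meta path, 0.71, about the same; the endo ortho path, 0.79, and the exo ortho path, 0.81, about the same.

Now the two ring ends at the saddle point. The exo ortho path has a charge of 0.08 e on C4 at the transition state of the exo ortho path and a charge of 0.18 e on C6. The exo meta path has a charge of 0.21 e on C4 at the transition state of the exo meta path and a charge of 0.03 e on C6.

Last, we set each product against the separate starting molecules. For the product `FC(F)C[C@@H]1O[C@H]2C=C[C@]1(Br)O2` we have a reaction energy on the exo ortho path of -3.3 kcal/mol in electronic energy between the separate, relaxed molecules of the two sides at ωB97M-V/def2-TZVP//B3LYP-D3(BJ)/def2-SVP in the gas phase. For the product `FC(F)C[C@H]1O[C@H]2C=C[C@]1(Br)O2` we have a reaction energy on the endo ortho path of -2.9 kcal/mol in electronic energy between the separate, relaxed molecules of the two sides at ωB97M-V/def2-TZVP//B3LYP-D3(BJ)/def2-SVP in the gas phase. For the product `FC(F)C[C@@H]1O[C@]2(Br)C=C[C@H]1O2` we have a reaction energy on the endo meta path of -2.1 kcal/mol in electronic energy between the separate, relaxed molecules of the two sides at ωB97M-V/def2-TZVP//B3LYP-D3(BJ)/def2-SVP in the gas phase. For the product `FC(F)C[C@@H]1O[C@@]2(Br)C=C[C@@H]1O2` we have a reaction energy on the exo meta path of -2.4 kcal/mol in electronic energy between the separate, relaxed molecules of the two sides at ωB97M-V/def2-TZVP//B3LYP-D3(BJ)/def2-SVP in the gas phase.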